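Which bonds have to be made and broken in the step `C[C:5]1(C)[CH:6]=[CH:7][C:9](c2ccccc2Cl)=[CH:2][S:1]1>>C[C:5](C)=[CH:6]/[CH:7]=[C:9](/c1ccccc1Cl)[CH:2]=[S:1]`, and what are the molecules on its two sides?

S1-C5 breaks, and no bond forms between atoms that stand apart on the left-hand side. The step drawn here, read from left to right, is a six-electron ring opening of a 2H-thiopyran, in which the bond from sulfur to the saturated ring carbon breaks, to an open-chain thiocarbonyl compound with a cis middle double bond. The left-hand molecule is a six-membered ring of one sulfur and five carbons, closed in the sequence S1, C2, C9, C7, C6, C5 and back to S1. C9-C2 and C6-C7 are its two double bonds, linked through the single bond C7-C9. C5 carries two methyl groups besides S1 and C6. C9 carries a phenyl ring with a chlorine on the ring carbon next to the point of attachment. C2, C6 and C7 each carry one hydrogen. The right-hand molecule is an open chain with the same atoms in the sequence S1, C2, C9, C7, C6, C5. S1 is a terminal atom there, bound to C2 alone, and C2 is the thiocarbonyl carbon. C5, with its two methyl groups, is the alkene carbon at the far terminus of that chain. S1-C2 rises to a double bond, C5-C6 rises to a double bond, and C7-C9 rises to a double bond. C6-C7 drops to a single bond, and C9-C2 drops to a single bond.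

The geometries come from B3LYP-D3(BJ)/def2-SVP and stay the same at both levels; reaction energies are differences between the reactant and the product, each at its lowest located minimum; electronic energies in the gas phase are used throughout. From B3LYP/def2-SVP to B3LYP-D3(BJ)/def2-SVP this step's reaction energy goes from 9.8 kcal/mol to 13.5 kcal/mol, a shift of +3.7 kcal/mol. Among the 290 steps counted for this class, the shift has its median at +2.7 kcal/mol; +1.4 kcal/mol to +4.0 kcal/mol holds eight of ten; among those counted, this step lies inside that span. On a further step of the class, the estimate of the reaction energy at B3LYP-D3(BJ)/def2-SVP is the value at B3LYP/def2-SVP plus 2.7 kcal/mol, usually to within 1.3 kcal/mol, as far as that span reaches from the median; such a margin covers the move from one level to the other and says nothing of the error left at the second. Applied to this step, the rule turns 9.8 kcal/mol into 12.5 kcal/mol (plus 2.7 kcal/mol); the calculation at B3LYP-D3(BJ)/def2-SVP has 13.5 kcal/mol; the two values lie 1.0 kcal/mol apart, inside the margin.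

How often such an estimate holds was counted on some computed cases of the class; for further cases it may hold less often.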